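All right, let us put the step on the board: `Clc1ccc(/[CH:4]=[S+:3]/[O-:5])cc1.c1coc([C:7]#[CH:9])n1>>Clc1ccc([C@H:4]2[S:3][O:5][C:7](c3ncco3)=[CH:9]2)cc1`. We read the left side atom by atom. C4 carries one hydrogen and a benzene ring with chlorine in the para position, and it is doubly bonded to S3. S3 carries O5, and the drawing gives S3 a formal plus charge and O5 a formal minus charge. On the other partner, C7 carries the oxazole ring, attached through the ring carbon that stands between oxygen and nitrogen, while C9 carries only its hydrogen. Now the right side. C4-C9 is a new bond and O5-C7 is a new bond, and a ring of five atoms closes: C4, S3, O5, C7 and C9. C4-S3 drops to a single bond. C9-C7 is drawn triple on the left and double on the right, and the oxazole ring stays on C7.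

The step drawn here, read from left to right, is a 1,3-dipolar cycloaddition of a sulfine (a thiocarbonyl oxide) to an alkyne.

So we write our questions in the corner. How high is the saddle point between these two ends? From which starting point do we count it? How does the figure move when we keep the geometries and change the level, and what happens when we change the medium?

We fix our convention now. Barriers are counted from the separated molecules; unless something else is named they are given in electronic energy, in the gas phase, at ωB97M-V/def2-TZVP//B3LYP-D3(BJ)/def2-SVP. For the climb, the calculation has a barrier in electronic energy above the separated molecules at ωB97M-V/def2-TZVP//B3LYP-D3(BJ)/def2-SVP in the gas phase that comes to 18.4 kcal/mol.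

Next, the zero. With a second zero, we write down a barrier in electronic energy above the complex of the two partners at ωB97M-V/def2-TZVP//B3LYP-D3(BJ)/def2-SVP in the gas phase that comes to 26.0 kcal/mol. We also want the distance between the two zeros, taken at the level of the geometries. Counted from the complex of the two partners the barrier in electronic energy at B3LYP-D3(BJ)/def2-SVP in the gas phase is 9.9 kcal/mol higher than counted from the separated molecules. Keep basis-set superposition in mind: with a double-zeta basis, partners that sit close use each other's basis functions, so the complex and the saddle point both come out a few kcal/mol too low relative to the separated molecules.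

We now go back to the separated molecules and work through the levels one at a time.

On the geometries optimised at B3LYP-D3(BJ)/def2-SVP, the saddle point's and those of the minima on both sides, the barrier in electronic energy above the separated molecules in the gas phase comes to 8.9 kcal/mol at B3LYP-D3(BJ)/def2-SVP, 12.9 kcal/mol at M06-2X/6-31G(d), 15.2 kcal/mol at ωB97X-D/6-311+G(d,p), 13.4 kcal/mol at ωB97X-D/def2-SVP and 18.4 kcal/mol at ωB97M-V/def2-TZVP. We note each shift beside its entry. Going from B3LYP-D3(BJ)/def2-SVP to M06-2X/6-31G(d)//B3LYP-D3(BJ)/def2-SVP, in electronic energy in the gas phase, raises the barrier, counted from the separated molecules, by 4.0 kcal/mol. On the next line, going from B3LYP-D3(BJ)/def2-SVP to ωB97X-D/def2-SVP//B3LYP-D3(BJ)/def2-SVP, in electronic energy in the gas phase, raises the barrier, counted from the separated molecules, by 4.5 kcal/mol. The line below it reads across to the diffuse basis: going from B3LYP-D3(BJ)/def2-SVP to ωB97X-D/6-311+G(d,p)//B3LYP-D3(BJ)/def2-SVP, in electronic energy in the gas phase, raises the barrier, counted from the separated molecules, by 6.3 kcal/mol.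

Last come the continuum media, four entries in all. Starting the column, going from the gas phase to a conductor-like polarizable continuum model of acetonitrile at B3LYP-D3(BJ)/def2-SVP, in electronic energy, raises the barrier, counted from the separated molecules, by 1.8 kcal/mol, and going from the gas phase to the SMD (solvation model based on density) continuum model of acetonitrile at B3LYP-D3(BJ)/def2-SVP, in electronic energy, moves the barrier, counted from the separated molecules, by 1.0 kcal/mol, which counts as about the same. Then, on the next two lines, going from the gas phase to a conductor-like polarizable continuum model of toluene at B3LYP-D3(BJ)/def2-SVP, in electronic energy, raises the barrier, counted from the separated molecules, by 1.1 kcal/mol, and going from the gas phase to the SMD (solvation model based on density) continuum model of toluene at B3LYP-D3(BJ)/def2-SVP, in electronic energy, moves the barrier, counted from the separated molecules, by 0.7 kcal/mol, which counts as about the same.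

Where does the step lead? The path has a -53.5 kcal/mol reaction energy in electronic energy between the minima at the two ends of the path at B3LYP-D3(BJ)/def2-SVP in the gas phase. The step shows a -46.8 kcal/mol reaction energy in electronic energy between the minima at the two ends of the path at ωB97M-V/def2-TZVP//B3LYP-D3(BJ)/def2-SVP in the gas phase.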